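Two cycloadditions are set side by side here, and they share one partner, the aldehyde `O=CCF`. The formyl member is drawn as `C/[CH:5]=[CH:1]/[CH:8]=[CH:3]/C=O.FC[CH:6]=[O:2]>>C[C@H:5]1[CH:1]=[CH:8][C@@H:3](C=O)[O:2][C@@H:6]1CF`, and the methoxy member starts instead from the diene `C/[CH:5]=[CH:1]/[CH:8]=[CH:3]/OC`. In both, C3 and C5 are the ends of the four-carbon chain, C5 carries a methyl group, and C6 of the aldehyde carries the fluoromethyl group. C5-C6 and C3-O2 form, and C1-C8 rises to a double bond, while C1-C5, C3-C8 and C6-O2 drop to single bonds. The product has a six-membered ring with one oxygen in it. The one change is the group on C3, formyl in one member and methoxy in the other. C3 is itself one of the atoms that takes a new bond.

The forecaster reasoned that a carbonyl partner would go well only with an electron-rich diene. The fluoromethyl group should make C6 still more electron-poor. It expected the methoxy group to raise the electron density of the diene and to concentrate it on C5. C3 should then be the terminus best suited to accept O2. The formyl group was thought to withdraw electron density from the diene. Both partners would then be electron-poor, and their orbital energies would lie far apart. The forecaster concluded that the methoxy member should have the lower barrier, and it guessed a definite size for the gap.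

Here the level is ωB97M-V/def2-TZVP//B3LYP-D3(BJ)/def2-SVP in the gas phase, energies are told in electronic energy and a barrier is measured from the separated molecules, save where something else is named. The blind forecast that the methoxy member would have the lower barrier holds: the barrier in electronic energy above the separated molecules at ωB97M-V/def2-TZVP//B3LYP-D3(BJ)/def2-SVP in the gas phase for the methoxy member, 19.9 kcal/mol, is lower than that for the formyl member, 29.7 kcal/mol. On the size of the gap, the blind forecast of 10.0 kcal/mol for the gap by which the methoxy member would lie below the other, both barriers taken in electronic energy above the separated molecules at ωB97M-V/def2-TZVP//B3LYP-D3(BJ)/def2-SVP in the gas phase, came out 0.2 kcal/mol too large, which counts as a hit. In the calculation, the barrier in electronic energy above the separated molecules at ωB97M-V/def2-TZVP//B3LYP-D3(BJ)/def2-SVP in the gas phase of the formyl member lies 9.8 kcal/mol above that of the methoxy member.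

Both transition states are exo, with the reacting atoms in a ring of six atoms. In the formyl member the carbonyl group on C3 is s-trans. By bond order is meant the Wiberg bond order in the IAO basis, at B3LYP-D3(BJ)/def2-SVP. The varied group stands on C3. The forming bond to look at next is C3-O2. The share of its change in bond order that C3-O2 has made at the transition state of the methoxy member, 29%, is smaller than that at the transition state of the formyl member, 40%. At the other end of the chain stands C5-C6, and the share of its change in bond order that C5-C6 has made at the transition state of the methoxy member, 49%, and that at the transition state of the formyl member, 50%, are about the same. Within the methoxy member, C5-C6 is further along than C3-O2 at the transition state of the methoxy member. Over both forming bonds, the mean share of their change in bond order that the two forming bonds have made at the transition state of the methoxy member, 39%, is smaller than that at the transition state of the formyl member, 45%. The transition state of the methoxy member is early, and the transition state of the formyl member is central. As to how evenly the two bonds change, the synchronicity at the transition state of the formyl member, 0.90, is larger than that at the transition state of the methoxy member, 0.74. At the end of the step, the reaction energy in electronic energy between the separate, relaxed molecules of the two sides at ωB97M-V/def2-TZVP//B3LYP-D3(BJ)/def2-SVP in the gas phase for the methoxy member, -31.9 kcal/mol, is lower than that for the formyl member, -22.2 kcal/mol.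

Does the share made by C3-O2 at the transition state go along with the barrier here?

In this pair the lower barrier in electronic energy above the separated molecules at ωB97M-V/def2-TZVP//B3LYP-D3(BJ)/def2-SVP in the gas phase goes with the smaller share of its change in bond order that C3-O2 has made at the transition state.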